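`C/[N:7]=[N+:3](\C)[N-:8]C(=O)C(F)(F)F.CC[C:2]#[CH:5]`

Take the ring of five reacting atoms at the saddle point of this step: N7, N3, N8, C5 and C2. Where do they come from? Three of them are nitrogens of one molecule, and two are carbons of another. Here is the reaction as drawn, with those atoms labelled: `C/[N:7]=[N+:3](\C)[N-:8]C(=O)C(F)(F)F.CC[C:2]#[CH:5]>>CC[C:2]1=[CH:5][N:8](C(=O)C(F)(F)F)[N:3](C)[N:7]1C`. As drawn, from left to right, this step is a 1,3-dipolar cycloaddition of an azimine to an alkyne.

So what do you have on the left? The azimine `C/[N:7]=[N+:3](\C)[N-:8]C(=O)C(F)(F)F` is an open chain of three nitrogens, N7, N3 and N8. N3 stands in the middle and carries the formal plus charge. N8, at one end, carries the formal minus charge. N7, at the other end, is joined to N3 by a double bond. The alkyne `[CH:5]#[C:2]CC` has its triple bond between C2 and C5. On the right stands `CC[C:2]1=[CH:5][N:8](C(=O)C(F)(F)F)[N:3](C)[N:7]1C`, where N7, N3, N8, C5 and C2 are linked in a closed loop and neither formal charge remains.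

Which bonds form? Two of them: N7-C2 and N8-C5. You can read the orientation straight off the labels: N7 joins the carbon that bears the ethyl group, and N8 joins the carbon that bears hydrogen. What becomes of the bonds already there? N7-N3 drops to a single bond. C2-C5, a triple bond in the alkyne, is a double bond in the product. N3-N8 is drawn single on both sides, so the drawing alone tells you nothing about it. No bond breaks as drawn.

And what sits on the reacting atoms? N7 bears a methyl group, and so does its neighbour N3. N8 bears a carbonyl group, and the carbonyl carbon in turn carries a trifluoromethyl group. C2 bears an ethyl group. C5 bears a single hydrogen, which it still has in the product. Each new bond therefore joins two atoms of a particular kind: N7 with its methyl group meets C2 with its ethyl group, and N8 with its carbonyl group meets C5 with its hydrogen.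

How far a bond has come means the share that it has made of its change in Wiberg bond order between the path's two ends; energies are electronic, at B3LYP-D3(BJ)/def2-SVP, in the gas phase, counted from the complex of the two partners. This step's barrier is 13.3 kcal/mol and its reaction energy -53.8 kcal/mol. The saddle point in numbers: N7-C2 2.16 Å (bond order 0.34) and N8-C5 2.14 Å (bond order 0.31). At the saddle point the two forming bonds have come 31% of their way on the mean; its class, 158 steps computed alike, has a median of 30%, with eight of ten from 28% to 32%: this step lies at the upper edge of that span, within a point of its end. These steps split at their median reaction energy, -51.5 kcal/mol: the more downhill half has its saddle points at a median of 29%, the other half at 30%: within a point of each other: in this class the two halves do not part; this step is of the more downhill half. From class to class: of the 87 classes computed alike, the third whose median reaction energies are the most downhill (-107.9 kcal/mol to -31.5 kcal/mol) has its classes' saddle points at a median of 27%, the middle third 39%, the third at the uphill end (-9.5 kcal/mol to +39.7 kcal/mol) 51%; this step's class, at -51.5 kcal/mol, is of the first third; for related steps textbooks know this direction, the more downhill the earlier the saddle point, as the Hammond postulate. In this step's class the bonds have come within 2 points of the class's median in eight of ten or more of the steps: so much to allow for on a next step of the class.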